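What could the forecaster see? It had the drawn structures and the bonds that change, and it had none of the calculation's numbers. The step as drawn is `C(=O)(O)[c:9]1[cH:8][c:7](ccc1N1CCCCC1)NC(/C=C/c1cccs1)=O.[CH3:2]>>C1(N2CCCCC2)C=C[C:7]([C@@H:8]([C:9]=1C(=O)O)[CH3:2])NC(=O)/C=C/c1cccs1`.

As drawn, the step is an addition of a small carbon radical to a ring carbon of a six-membered aromatic ring.

What do the structures show? The substrate carries an amide nitrogen on C7 and a carboxylic acid group on C9. C8 is the ring carbon between them. The methyl radical brings C2, and one new bond forms, C8-C2. In the product C8 bears the methyl group and its hydrogen, and C7 is drawn as the radical centre. As drawn, C7-C8 and C9-C8 each drop to a single bond.

What did the forecaster make of this? It began from the parent addition of a methyl radical to an unsubstituted benzene ring. The forecaster reasoned that the step should pay for the lost ring stabilization. It argued that the unpaired electron would spread over C7, C9 and the carbon bearing the piperidine group, mistaking that carbon, which is meta to C8, for the third site, which is really the ring CH para to C8. On that premise it expected the nitrogens and the acid group to help that delocalization and so lower the barrier, though the piperidine nitrogen probably does little to spread the electron. The forecaster assumed that the substituents beside C8 would get in the way of the methyl group to some degree. It thought that a twist of the acid group would reduce its conjugation. The forecaster concluded that the barrier should lie below that of the parent addition. It expected an early transition state, and it expected the forming C8-C2 bond to stay close to its value in the parent addition.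

What is the barrier, then? Barriers start from the separate molecules, as gas-phase electronic energy. The source of structures and energies is OrbMol v2, which is a neural network potential. For the step as a whole, the calculation sets a -24.3 kcal/mol reaction energy between the separated, relaxed molecules of both sides. The climb comes out as a 5.1 kcal/mol barrier. The blind forecast of 8.0 kcal/mol for the barrier lay 2.9 kcal/mol too high. The barrier rests on a single initial conformer.

What happens to the ring bonds at C8? The substrate carries C7-C8 measuring 1.39 Å at the reactant end of the path and C9-C8 measuring 1.39 Å in the path's first minimum. Next come C7-C8 measuring 1.41 Å at the saddle and C9-C8 measuring 1.41 Å in the transition structure. Then come C7-C8 measuring 1.50 Å in the path's last minimum and C9-C8 measuring 1.51 Å at the product end of the path.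

And the new bond? It stands as C8-C2 measuring 1.55 Å at the end of the path, beside a C8-C2 length of 2.24 Å in the transition structure. The forecast of 2.29 Å for C8-C2 turned out 0.05 Å too long. The potential was trained to match ωB97M-V/def2-TZVPD. The energy of the separated reactants was raised by four tenths of a kcal/mol, to agree with DFT on like steps.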